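The bonds to make and break stand in the labels of `C/[N+:9]([CH2-:5])=[CH:3]/C#N.C1CC1[CH:2]=[CH2:1]>>C[N:9]1[CH2:5][C@@H:2](C2CC2)[CH2:1][C@H:3]1C#N`: C3-C1 forms, C5-C2 forms, and no drawn bond breaks. As drawn, from left to right, this step is a 1,3-dipolar cycloaddition of an azomethine ylide to an alkene. Who are the partners? The ylide is `C/[N+:9]([CH2-:5])=[CH:3]/C#N`. Its C5 is a methylene end with a formal negative charge, and N9 carries the formal positive charge and a methyl group. C3, the other end of the dipole, bears a cyano group and is drawn double-bonded to N9. The alkene is `C1CC1[CH:2]=[CH2:1]`: C1 is its bare methylene end, and C2 bears the cyclopropyl group. What becomes of the double bonds? C1-C2 drops to a single bond, and the ylide's carbon-nitrogen double bond also ends as a single bond. You will find no formal charges on the product side. And what is the product? You get one molecule, `C[N:9]1[CH2:5][C@@H:2](C2CC2)[CH2:1][C@H:3]1C#N`, a saturated five-membered ring with one nitrogen. Where do the groups end up? The cyano group stands on C3 and the cyclopropyl group on C2, with C1 between these two carbons. Both C2 and C3 are stereocentres, each drawn with a defined configuration. The two reaction energies told here are taken between the separate, relaxed molecules of the two sides, as the product side's energy less the reactant side's; in this class two molecules become one; geometries, harmonic frequencies and energies are all computed at B3LYP-D3(BJ)/def2-SVP in the gas phase; each species counts as an ideal gas at 1 atm, 298.15 K. The electronic reaction energy of this step, -58.3 kcal/mol, becomes -38.9 kcal/mol in free energy: the correction amounts to +19.4 kcal/mol. By itself the entropy term is +15.5 kcal/mol: of two molecules' translation and rotation only one molecule's is left in the product; the remaining +3.9 kcal/mol of the correction comes from zero-point energy and thermal enthalpy. Leaving the class aside and counting all 22,021 computed steps in which two molecules become one, none larger than 28 non-hydrogen atoms, the corrections centre on a median of +18.1 kcal/mol, with four in five between +16.1 kcal/mol and +19.7 kcal/mol; for a similar step of a class not counted here: add 18.1 kcal/mol to its electronic reaction energy; margin 2.0 kcal/mol. That margin comes from the classes counted, most of them cycloadditions, and does not hold for every class: many steps that join two molecules add only about 15 kcal/mol. Set apart as this class, 449 counted steps show a median correction of +18.7 kcal/mol, with +17.6 kcal/mol to +19.7 kcal/mol for four in five; this step lies inside that range. The finer rule puts the reaction energy in free energy of a further step of the class at its electronic reaction energy plus 18.7 kcal/mol, margin 1.1 kcal/mol, that range's farthest reach from its median; it is the correction's spread that the margin measures: how accurate the reaction energy is at this level is another matter. On this step, by the count of molecules alone, -58.3 kcal/mol plus 18.1 kcal/mol gives -40.2 kcal/mol, 1.3 kcal/mol from the computed -38.9 kcal/mol: inside the count's margin of 2.0 kcal/mol. By the class's rule the estimate is -58.3 kcal/mol plus 18.7 kcal/mol, or -39.6 kcal/mol: a gap of 0.7 kcal/mol to the computed -38.9 kcal/mol, inside that rule's margin of 1.1 kcal/mol; of the two the class's rule lands nearer.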